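`[H]/[N:8]=[C:2](\N)ON.[NH2:7][NH2:5]`

Let us put the bonds on the board. C2-H5 forms and N8-H7 forms; N5-H5 breaks and N7-H7 breaks. That is the whole list of bonds made and broken, and it is written out in `[H]/[N:8]=[C:2](\N)ON.[NH2:7][NH2:5]>>NO[CH:2](N)[NH2:8].[H]/[N:7]=[N:5]\[H]`.

Now the two molecules. One is `[H]/[N:8]=[C:2](\N)ON`: the carbon C2 carries a double bond to N8, an amino group, and an oxygen that itself bears an amino group. The other is `[NH2:7][NH2:5]`, two nitrogens joined by a single bond, with hydrogens on each. H5 sits on N5, H7 sits on N7. On the product side we have `NO[CH:2](N)[NH2:8]`, where C2 has four single bonds and N8 has become an amino nitrogen, and `[H]/[N:7]=[N:5]\[H]`, where the two nitrogens share a double bond. In the drawn structures C2-N8 drops to a single bond, and N5-N7 rises to a double bond. So two hydrogens leave neighbouring nitrogens and arrive on the two ends of a double bond.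

Let us count the atoms that take part: C2, H5, N5, N7, H7, N8, and back to C2. The reacting atoms form a ring of six atoms at the transition state.

What do we want to know? How many stages does the path have? Where on it does the transition state lie? Which of the two hydrogens has come further there? And how high is the climb?

We need our conventions on the board, and we write each of them once. For the bonds, bond orders are Wiberg bond orders in the IAO basis and charges are IAO charges. For the energies, the level is B3LYP-D3(BJ)/def2-SVP in the gas phase and the energies are given in electronic energy, unless something else is named; a barrier is counted from the complex of the two partners.

On the number of stages, the path runs in one stage.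

Now we walk along it from the reactant end. The place to stop is the top, and there we look at each hydrogen between its old nitrogen and its new partner. In the calculation, at 42% of the stretch of the path in which the bonds change the electronic energy at B3LYP-D3(BJ)/def2-SVP in the gas phase is 57.8 kcal/mol above the complex of the two partners, with C2-H5 at 1.44 Å (bond order 0.35), N8-H7 at 1.15 Å (0.61), N5-H5 at 1.22 Å (0.56), N7-H7 at 1.45 Å (0.31). As for its position, judged by how far the bond changes have come, the transition state is central.

We have two hydrogens in flight, so we ask about them one pair of bonds at a time. What about H7, with its old bond to N7 and its new bond to N8? Here at the transition state, N7-H7 and N8-H7 are about equally far along. And how does the new bond to nitrogen stand against the new bond to carbon? We find that at the transition state, C2-H5 is less advanced than N8-H7. On the breaking side, at the transition state, N5-H5 is less advanced than N7-H7.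

The height comes next. The climb comes out as a barrier of 57.8 kcal/mol in electronic energy above the complex of the two partners at B3LYP-D3(BJ)/def2-SVP in the gas phase. With the second functional on the same geometries, the computed value is a barrier of 66.9 kcal/mol in electronic energy above the complex of the two partners at ωB97M-V/def2-TZVP//B3LYP-D3(BJ)/def2-SVP in the gas phase.

Now we go over the top and on toward the product end. What we look at there is how the two hydrogens sit on C2 and N8, what is left of their contacts to N5 and N7, and where the energy stands. Close to the end of the stretch, at 98% of the stretch of the path in which the bonds change the electronic energy at B3LYP-D3(BJ)/def2-SVP in the gas phase is 37.8 kcal/mol above the complex of the two partners, with C2-H5 at 1.11 Å (bond order 0.84), N8-H7 at 1.02 Å (0.87), N5-H5 at 1.79 Å (0.08), N7-H7 at 1.97 Å (0.05).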